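Student: When people quote "the barrier" for this step, which number do they mean?

Tutor: Let us begin with the structures and come to the numbers slowly. The step as drawn is `C[N-:4][N+:9]#[C:6]C(F)(F)F.Clc1cccc([C:5]#[N:7])c1>>C[n:4]1[n:9][c:6](C(F)(F)F)[n:7][c:5]1-c1cccc(Cl)c1`. In the left-hand molecule, a methyl group sits on N4, which carries the formal negative charge. N4 is bonded to N9, which carries the formal positive charge, and N9 is triple-bonded to C6. A trifluoromethyl group sits on C6. In the other molecule, C5 is triple-bonded to N7 and bears a benzene ring with a chlorine meta to the cyano group. The drawing asks for two new bonds: C6-N7 forms, and N4-C5 forms. Those bonds close N4, N9, C6, N7 and C5 into one ring. The step drawn here, read from left to right, is a 1,3-dipolar cycloaddition of a nitrile imine to a nitrile.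

Now to what is open. How high is the saddle point on the way to that ring? Does its height stay the same when the atoms stay put and only the method changes? What does a surrounding medium do to it? And where does the path end? One saddle point can carry several correct numbers, and each of them needs a stated starting point.

Unless something else is named, an energy here is an electronic energy at ωB97M-V/def2-TZVP on geometries from B3LYP-D3(BJ)/def2-SVP in the gas phase, and a barrier is counted from the separated molecules. The step has a barrier of 8.6 kcal/mol in electronic energy above the separated molecules at ωB97M-V/def2-TZVP//B3LYP-D3(BJ)/def2-SVP in the gas phase.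

Now hold the atoms where they are and change only the method that supplies the energy. On the geometries optimised at B3LYP-D3(BJ)/def2-SVP, the saddle point's and those of the minima on both sides, the barrier in electronic energy above the separated molecules in the gas phase comes to 3.9 kcal/mol at B3LYP-D3(BJ)/def2-SVP, 10.9 kcal/mol at M06-2X/def2-TZVP, 3.6 kcal/mol at PBE0-D3(BJ)/def2-SVP, 7.1 kcal/mol at PBE0-D3(BJ)/def2-TZVP and 8.6 kcal/mol at ωB97M-V/def2-TZVP. The same numbers can also be read as shifts from the method that supplied the geometries. Taking them in turn, set against B3LYP-D3(BJ)/def2-SVP, M06-2X/def2-TZVP//B3LYP-D3(BJ)/def2-SVP raises the barrier, counted from the separated molecules, by 7.0 kcal/mol, both in electronic energy in the gas phase. Next, set against B3LYP-D3(BJ)/def2-SVP, PBE0-D3(BJ)/def2-SVP//B3LYP-D3(BJ)/def2-SVP moves the barrier, counted from the separated molecules, by 0.3 kcal/mol, which counts as about the same, both in electronic energy in the gas phase. Then, set against B3LYP-D3(BJ)/def2-SVP, PBE0-D3(BJ)/def2-TZVP//B3LYP-D3(BJ)/def2-SVP raises the barrier, counted from the separated molecules, by 3.2 kcal/mol, both in electronic energy in the gas phase.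

Last comes the medium, with a continuum placed around the molecules. For acetonitrile, going from the gas phase to a conductor-like polarizable continuum model of acetonitrile at B3LYP-D3(BJ)/def2-SVP, in electronic energy, raises the barrier, counted from the separated molecules, by 3.9 kcal/mol. A second model gives another number: going from the gas phase to the SMD (solvation model based on density) continuum model of acetonitrile at B3LYP-D3(BJ)/def2-SVP, in electronic energy, raises the barrier, counted from the separated molecules, by 3.5 kcal/mol. For toluene, going from the gas phase to a conductor-like polarizable continuum model of toluene at B3LYP-D3(BJ)/def2-SVP, in electronic energy, raises the barrier, counted from the separated molecules, by 2.2 kcal/mol. Its second model gives this: going from the gas phase to the SMD (solvation model based on density) continuum model of toluene at B3LYP-D3(BJ)/def2-SVP, in electronic energy, raises the barrier, counted from the separated molecules, by 1.6 kcal/mol.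

That leaves the end of the path, the ring-bearing product. The step has a reaction energy of -80.1 kcal/mol in electronic energy between the minima at the two ends of the path at B3LYP-D3(BJ)/def2-SVP in the gas phase. The path shows a reaction energy of -85.0 kcal/mol in electronic energy between the minima at the two ends of the path at ωB97M-V/def2-TZVP//B3LYP-D3(BJ)/def2-SVP in the gas phase.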